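`COC(=O)[C:5]1(C(=O)OC)[CH2:4][N:7]1c1ccc(Br)cc1`

Notes for later, one small step, read from the drawing. The ring has three members: one nitrogen and two carbons. C5 carries two ester groups, both methyl esters. C4 is a bare methylene with nothing on it but its two hydrogens. N7 carries a phenyl ring with bromine para to the nitrogen. The step as drawn: `COC(=O)[C:5]1(C(=O)OC)[CH2:4][N:7]1c1ccc(Br)cc1>>COC(=O)[C-:5](C(=O)OC)[N+:7](c1ccc(Br)cc1)=[CH2:4]`. C5-C4 breaks. N7-C4 rises to a double bond. On the right-hand side, C5 keeps both ester groups and carries a formal negative charge, and N7 keeps its aryl group and carries a formal positive charge. As drawn, from left to right, this step is a ring opening of an aziridine to an azomethine ylide.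

The saddle point and the minima on both sides were optimised at B3LYP-D3(BJ)/def2-SVP, in gas phase. Every other level here is a single point on those structures. What is open: how high is the saddle point above the closed ring at each level? What does going from the geometry's own level to each of the others do to that number? And where does the open form lie relative to the ring? Barriers are counted from the reactant at its lowest located minimum; unless something else is named they are given in electronic energy, in the gas phase, at B3LYP-D3(BJ)/def2-SVP.

Shifts come before the barriers. The order for these notes: the two levels that share a functional, then the remaining one. For the first of that pair, going from B3LYP-D3(BJ)/def2-SVP to M06-2X/6-31G(d)//B3LYP-D3(BJ)/def2-SVP, in electronic energy in the gas phase, raises the barrier, counted from the reactant at its lowest located minimum, by 7.6 kcal/mol. For the second of the pair, going from B3LYP-D3(BJ)/def2-SVP to M06-2X/def2-TZVP//B3LYP-D3(BJ)/def2-SVP, in electronic energy in the gas phase, raises the barrier, counted from the reactant at its lowest located minimum, by 6.5 kcal/mol. For the remaining level, going from B3LYP-D3(BJ)/def2-SVP to ωB97M-V/def2-TZVP//B3LYP-D3(BJ)/def2-SVP, in electronic energy in the gas phase, raises the barrier, counted from the reactant at its lowest located minimum, by 6.3 kcal/mol.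

Now the heights themselves, in that same order of levels, with the geometry's own level in front. With the saddle point and the minima on both sides kept as optimised at B3LYP-D3(BJ)/def2-SVP, the barrier in electronic energy above the reactant at its lowest located minimum in the gas phase comes to 28.6 kcal/mol at B3LYP-D3(BJ)/def2-SVP, 36.2 kcal/mol at M06-2X/6-31G(d), 35.0 kcal/mol at M06-2X/def2-TZVP and 34.9 kcal/mol at ωB97M-V/def2-TZVP.

Last question: the open form with its two formal charges against the closed ring. The calculation places a 6.6 kcal/mol reaction energy in electronic energy between the separate, relaxed molecules of the two sides at B3LYP-D3(BJ)/def2-SVP in the gas phase on this step. Next to it stands a 14.2 kcal/mol reaction energy in electronic energy between the separate, relaxed molecules of the two sides at M06-2X/6-31G(d)//B3LYP-D3(BJ)/def2-SVP in the gas phase. Then comes a 12.3 kcal/mol reaction energy in electronic energy between the separate, relaxed molecules of the two sides at M06-2X/def2-TZVP//B3LYP-D3(BJ)/def2-SVP in the gas phase. The final entry for the step is a 12.6 kcal/mol reaction energy in electronic energy between the separate, relaxed molecules of the two sides at ωB97M-V/def2-TZVP//B3LYP-D3(BJ)/def2-SVP in the gas phase.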